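The bonds to be made and broken are named by the atom labels of the reaction `N[CH:5]=[C:7]=[O:4].N[NH:6][CH:3]=O>>N[CH:5]([C:7](=[O:4])[NH:6]N)[CH:3]=O`. A carbon-carbon bond forms, a carbon-nitrogen bond forms, a carbon-nitrogen bond breaks and a carbon-carbon double bond becomes a single bond: this pattern the step shares with the other members of its class, steps that start from two molecules, all from a public data set, all recomputed alike. In the steps of one class the same bonds change and the same ones share an atom; the members have at most 10 non-hydrogen atoms. One partner is aminoketene: C5 carries an amino group and one hydrogen and is doubly bonded to C7, the central carbon of the ketene, and C7 is in turn doubly bonded to O4. The other partner is formylhydrazine: N6 carries one hydrogen and an amino group and is bonded to the formyl carbon C3, which bears a hydrogen and a doubly bonded oxygen that has no label. Between these two molecules, C5-C3 forms, N6-C7 forms, N6-C3 breaks and C5-C7 drops to a single bond. At the saddle point, four of the five labelled atoms form a ring, and the other labelled atom lies outside it. What is new in the product is a chain of three carbons with C5 in the middle: C5 now bears the formyl carbon C3 as well as its amino group and hydrogen. C7, doubly bonded to O4, is now the carbonyl carbon of a hydrazide, with N6 as its nitrogen. Geometries from B3LYP-D3(BJ)/def2-SVP; on them electronic energies in the gas phase, barriers from the separated molecules. This step's barrier reads 22.9 kcal/mol at B3LYP/def2-SVP and 16.6 kcal/mol at B3LYP-D3(BJ)/def2-SVP, a move by -6.3 kcal/mol. In its class, 217 steps computed alike, the same change comes to -7.1 kcal/mol in the median and to between -9.3 kcal/mol and -5.9 kcal/mol in eight of ten: this step lies inside that span. Take the barrier at B3LYP/def2-SVP of a next step computed alike and add the median of its class; the barrier at B3LYP-D3(BJ)/def2-SVP should lie within 2.2 kcal/mol of that: in the class itself that held for eight of ten or more of the steps. This step's own barriers, 22.9 kcal/mol at B3LYP/def2-SVP and 16.6 kcal/mol at B3LYP-D3(BJ)/def2-SVP, differ by 6.3 kcal/mol; the sum with the median, 15.8 kcal/mol, is 0.8 kcal/mol off, within the allowance. This step is itself among the 217 steps counted.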